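Before any number is trusted, what do the drawn structures say? The reactant `N[C:2](=[N:9][CH2:5]O)[NH2:8]` has a central carbon, C2, that bears one amino group untouched by the step, the nitrogen N8 with its hydrogen H8, and a double bond to N9. N9 in turn carries C5, and C5 holds a hydroxyl group and the hydrogen H5. The products are `[H]/[N:8]=[C:2](N)/[N:9]=[CH:5]/O` and `[H][H]`.

Which bonds have to change? C5-H5 breaks and N8-H8 breaks, and H8-H5 forms, so the two hydrogens leave as one molecule. In the drawn skeleton C5-N9 rises to a double bond, C2-N9 drops to a single bond, and C2-N8 rises to a double bond. At the saddle point the reacting atoms form a ring of six atoms.

What must be fixed before an energy means anything? The convention: the level is B3LYP-D3(BJ)/def2-SVP in the gas phase and the energies are given in electronic energy, unless something else is named; a barrier is counted from the minimum at the reactant end of the path. The saddle point and the minima on both sides were optimised there, and every other level is a single point on those geometries. Two questions are then open. How does the height of this barrier differ from one level to another? And what is the part of the dispersion term?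

The dispersion term comes first, and the calculation has a plain reply: at B3LYP-D3(BJ)/def2-SVP, in electronic energy, the D3(BJ) dispersion term lowers the barrier, counted from the minimum at the reactant end of the path, by 1.2 kcal/mol. What does a change of both method and basis set do? For one such level, set against B3LYP-D3(BJ)/def2-SVP, M06-2X/def2-TZVP//B3LYP-D3(BJ)/def2-SVP raises the barrier, counted from the minimum at the reactant end of the path, by 9.1 kcal/mol, both in electronic energy in the gas phase. For the other, set against B3LYP-D3(BJ)/def2-SVP, ωB97M-V/def2-TZVP//B3LYP-D3(BJ)/def2-SVP raises the barrier, counted from the minimum at the reactant end of the path, by 8.1 kcal/mol, both in electronic energy in the gas phase.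

With the shifts known, how high does the barrier itself stand at each level? Computed throughout, on the geometries optimised at B3LYP-D3(BJ)/def2-SVP, the saddle point's and those of the minima on both sides, the barrier in electronic energy above the minimum at the reactant end of the path in the gas phase comes to 41.7 kcal/mol at B3LYP-D3(BJ)/def2-SVP, 43.0 kcal/mol at B3LYP/def2-SVP, 50.9 kcal/mol at M06-2X/def2-TZVP and 49.9 kcal/mol at ωB97M-V/def2-TZVP.

One question is left, on the two ends of the path: where does the product side lie against the reactant side? The geometry's own level yields a reaction energy of 17.5 kcal/mol in electronic energy between the minima at the two ends of the path at B3LYP-D3(BJ)/def2-SVP in the gas phase. With the dispersion term left out, the result is a reaction energy of 17.1 kcal/mol in electronic energy between the minima at the two ends of the path at B3LYP/def2-SVP//B3LYP-D3(BJ)/def2-SVP in the gas phase. Next stands a reaction energy of 21.1 kcal/mol in electronic energy between the minima at the two ends of the path at M06-2X/def2-TZVP//B3LYP-D3(BJ)/def2-SVP in the gas phase. The list closes with a reaction energy of 20.7 kcal/mol in electronic energy between the minima at the two ends of the path at ωB97M-V/def2-TZVP//B3LYP-D3(BJ)/def2-SVP in the gas phase.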